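Take `CCC[N:3]1[CH2:8][CH2:4][C:1]1=O` and look at what is drawn before you think about anything else. It holds a ring of four atoms. Walk round it and you meet N3, C8, C4 and C1. N3 carries a propyl group, C1 carries the carbonyl oxygen, and C8 and C4 are plain methylene groups. N3 and C1 are joined directly, so the nitrogen stands right next to the carbonyl carbon. Keep your eye on that pair as we go on.

What has to happen? Read both sides of the arrow in `CCC[N:3]1[CH2:8][CH2:4][C:1]1=O>>CCC[N:3]=[C:1]=O.[CH2:8]=[CH2:4]`. The step drawn here, read from left to right, is a [2+2] cycloreversion of a beta-lactam to an alkene and an isocyanate. On the right you find `CCC[N:3]=[C:1]=O` and `[CH2:8]=[CH2:4]`. C4-C1 breaks and C8-N3 breaks. C4-C8 rises to a double bond and N3-C1 rises to a double bond. The propyl group stays on N3 and the oxygen stays on C1. No new bond between separate atoms appears anywhere in the drawing.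

So what would you expect from the structures alone? The forecaster reasoned that a synchronous cleavage of both bonds would be thermally forbidden. It concluded that the path should be strongly asynchronous. The forecaster judged that the nitrogen should bring the barrier under that of a plain hydrocarbon four-ring.

Which bond should give way first? Put the two candidates side by side. The forecaster reasoned that stretching C4-C1 would let the nitrogen lone pair and the carbonyl oxygen delocalize onto C1. It thought that this stretch would build the nitrogen-carbon double-bond character that the isocyanate would need. It argued that C4 could lean on its neighbour C8 as the alkene pi bond began to form. Stretching C8-N3 first would instead place positive character on an unassisted methylene carbon and negative character on nitrogen. The forecaster concluded that C4-C1 should lengthen well ahead of C8-N3. It expected C8-N3 to cleave in a later phase past the transition state. That would make the path run in two stages. The forecaster pictured a central transition state, since the ring would have to deform before the stabilizing conjugation arrived.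

Now you can follow the molecule along its path. Unless something else is named, an energy here is an electronic energy at B3LYP-D3(BJ)/def2-SVP in the gas phase, and a barrier is counted from the minimum at the reactant end of the path. By bond order is meant the Wiberg bond order in the IAO basis.

Look first at the two bonds that break. In the calculation, at 1% of the stretch of the path in which the bonds change the electronic energy at B3LYP-D3(BJ)/def2-SVP in the gas phase is 20.4 kcal/mol above the minimum at the reactant end of the path, with C4-C1 at 1.53 Å (bond order 0.92), C8-N3 at 1.71 Å (0.89).

Next, go to the top of the climb. Where does the transition state lie? As computed, the transition state comes at 65% of the stretch of the path in which the bonds change.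

How high is that climb? The calculation arrives at a barrier in electronic energy above the minimum at the reactant end of the path at B3LYP-D3(BJ)/def2-SVP in the gas phase that comes to 58.6 kcal/mol. Beside it stands a barrier in electronic energy above the minimum at the reactant end of the path at ωB97M-V/def2-TZVP//B3LYP-D3(BJ)/def2-SVP in the gas phase that comes to 60.5 kcal/mol. On the height, the blind forecast of 52.0 kcal/mol for the barrier in electronic energy above the minimum at the reactant end of the path at B3LYP-D3(BJ)/def2-SVP in the gas phase lies 6.6 kcal/mol under the calculated value.

How far have the bonds come at the saddle point? The blind forecast that the transition state would be central does not hold: judged by how far the bond changes have come, the transition state is late.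

Do the two bonds change together or one after the other? C8-N3 reaches half of its change at 50% of the stretch of the path in which the bonds change, and C4-C1 reaches half of its change at 63% of that stretch. At the transition state, C4-C1 is less advanced than C8-N3. As for the sequence, the blind forecast that C4-C1 would change before C8-N3 along the path has the numbers leaning against it: they put C8-N3 ahead, though not by enough on every measure for a firm call.

And the shape of the whole path? The forecast that the path would run in two stages does not hold: the path has a single stage.

What do the two breaking bonds look like at the top of the climb? At 65% of the stretch of the path in which the bonds change the electronic energy at B3LYP-D3(BJ)/def2-SVP in the gas phase is 58.6 kcal/mol above the minimum at the reactant end of the path, with C4-C1 at 1.94 Å (bond order 0.42), C8-N3 at 2.22 Å (0.24).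

Finally, the point at 65% of that stretch is not the path's end: its energy stands 44.2 kcal/mol above the minimum at the product end of the path. Last comes a reaction energy in electronic energy between the minima at the two ends of the path at B3LYP-D3(BJ)/def2-SVP in the gas phase that comes to 14.4 kcal/mol.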